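`N#C[C:2]1=[C:4](Cl)[O:10][C:5](=[O:8])[C:9]1=[O:1]>>N#C[C:2]([C:4](Cl)=[O:10])=[C:9]=[O:1].[C-:5]#[O+:8]`

`CCC[C:4]1=[C:2](C#N)[C:9](=[O:1])[C:5](=[O:8])[O:10]1>>CCC[C:4]([C:2](C#N)=[C:9]=[O:1])=[O:10].[C-:5]#[O+:8]`

Taken from left to right as drawn, the one reaction is a loss of carbon monoxide from a furan-2,3-dione to an alpha-oxoketene and so is the other.

Both reactions have one molecule on the left-hand side, a five-membered ring of four carbon atoms and one oxygen atom, and two molecules on the right-hand side, an open-chain alpha-oxoketene and carbon monoxide. The ring of each left-hand side is made up of C2, C4, O10, C5 and C9, with O8 on C5 and O1 on C9. Two bonds break, the same two in the chloro member and in the propyl member: O10-C5 and C5-C9. On the right-hand side C5 and O8 stand alone as carbon monoxide, and the C5-O8 double bond of the ring is a triple bond there. In the open chain, O10-C4 rises to a double bond, C9-C2 rises to a double bond and C2-C4 drops to a single bond. The ketene unit is C2, C9 and O1. The one group that is changed is the group on C4: a chlorine atom in the chloro member, a propyl group in the propyl member. On both sides this group is bonded directly to C4, an atom whose bonds change. On the left-hand side C4 is joined through O10 to C5.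

Neither the level nor the medium changes: each number is a reaction energy at B3LYP-D3(BJ)/def2-SVP in the gas phase; right-hand side less left-hand side, taken between the separate, relaxed molecules of the two sides: that is either member's reaction energy; reactants and products keep the structures optimised at B3LYP-D3(BJ)/def2-SVP, where their harmonic frequencies are computed as well; reaction energies are ranked with their signs, the more negative being the lower, and not ranked at 1.0 kcal/mol or less apart; in the free energies the temperature is 298.15 K and each molecule is an ideal gas at 1 atm; both reactions split one molecule into two; the entropy gained with the new free motion enters only the free energy, with a minus sign.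

The reaction energies in electronic energy are 11.3 kcal/mol (the chloro member) and 23.2 kcal/mol (the propyl member); the chloro member's reaction energy is the lower of the two, by 11.9 kcal/mol.

In free energy the chloro member shows a reaction energy of -4.0 kcal/mol, the propyl member one of 7.8 kcal/mol; the two differ by 11.8 kcal/mol, with the chloro member the lower.

Subtracting the chloro member's reaction energy from the propyl member's gives the energy of a formal exchange: the propyl member's reaction forwards, the chloro member's backwards.

On going from electronic energy to free energy the reaction energy of the chloro member shifts by -15.3 kcal/mol, the one of the propyl member by -15.4 kcal/mol: the difference goes from +11.9 kcal/mol to +11.8 kcal/mol, a change of 0.1 kcal/mol.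

Within the class (341 counted pairs from 235 reactions), signs aside, the median is 15.7 kcal/mol for a reaction energy's shift and 0.3 kcal/mol for a difference's change, and 0.6 kcal/mol bounds the change in eight pairs out of ten; 196 pairs can be ranked in electronic energy, and in free energy the ranking is unchanged in 188, reversed in none and lost, as too close, in 8; this pair was itself counted.

For a pair of the class that was not counted, take the difference as it stands in electronic energy and use that value in free energy: eight pairs out of ten stay within 0.6 kcal/mol; the lower member stays the lower in 188 of 196 pairs that can be ranked; for a single reaction energy the median shift is 15.7 kcal/mol, two times the difference's 0.3 kcal/mol or more; the 0.6 kcal/mol reflects how the differences scatter, not how accurate the harmonic treatment is.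

The rule, applied to this pair, misses by 0.1 kcal/mol, within the 0.6 kcal/mol allowed; the chloro member stays the lower member, in electronic energy and in free energy.

How often such an estimate holds was counted on some computed cases of the class; for further cases it may hold less often.

On the same geometries the more reliable ωB97M-V/def2-TZVP gives electronic reaction energies of +5.0 kcal/mol for the chloro member and +15.4 kcal/mol for the propyl member.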